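Let me start with what the forecaster had in front of it, and what it lacked. It had the two structures, the list of bonds that change, the level, the medium and the question; it had no number from the calculation. You sit in the same seat for the next few minutes. Partner A is `C/[N:9]=[N+:4](/C)[O-:5]`, which bears N4, O5 and N9, and partner B is `[CH2:6]=[CH:8]C(=O)OC`, which bears C6 and C8. What can you read off the drawing? N9 and O5 both sit on N4, in a chain of three atoms, and N9 and N4 each carry a methyl group. C6 is the terminal carbon of the double bond, and C8 carries the ester group. N9 bonds to C6, O5 bonds to C8, and the product holds a five-membered ring of O5, N4, N9, C6 and C8.

How would a mind with only this drawing go on? The forecaster thought partner A a poor partner for the addition. It reasoned that the nitrogen-nitrogen double bond was stable and would have to be given up. It argued that N9 would have to act as the nucleophile while carrying a methyl group, with another methyl on N4. The forecaster assumed that the methyl groups would push on one another in the new ring. It concluded that all this would raise the barrier, and it guessed a figure for it.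

What about the lengths? The forecaster judged partner B to be electron-poor, so it expected the main flow of electrons to run from the filled orbital of partner A into the empty orbital of partner B. It reasoned that this empty orbital would be largest at C6, the unsubstituted end. It expected N9-C6 to be the more advanced bond at the transition state. The forecaster assumed that the ester group would partly shield C8, and it expected O5-C8 to be the less advanced of the two. The forecaster guessed a length for each. It pictured both as neither very long nor close to their final values. The forecaster concluded that the transition state would sit roughly midway along the path and would be central. Keep those guesses in mind while we open the calculation.

What happens along the path? The path runs in one stage. Take the nitrogen end first: the optimised saddle point has an N9-C6 distance of 1.91 Å at the transition state. The forecast of 2.20 Å for N9-C6 came out 0.29 Å too long. Now the oxygen end, where the same structure has an O5-C8 distance of 2.11 Å. The forecast of 2.38 Å for O5-C8 came out 0.27 Å too long. For scale, the closed ring has an N9-C6 distance of 1.47 Å at the product end of the path and an O5-C8 distance of 1.43 Å.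

How far have the bonds come at that point? The charges are IAO charges and the bond orders are of Wiberg's kind, in the IAO basis, at B3LYP-D3(BJ)/def2-SVP. The two new bonds show N9-C6 with a bond order of 0.55 at the transition state and O5-C8 with a bond order of 0.37. The reacting ring also holds N9-N4 with a bond order of 1.25, C6-C8 with a bond order of 1.38 and N4-O5 with a bond order of 1.26. Set against the two ends of the path, N9-C6 stands at 55% of its change in bond order, and O5-C8 stands at 39% of its change in bond order. On average the two forming bonds stand at 47% of their change in bond order, with a synchronicity of 0.83 at the transition state. The blind forecast that the transition state would be central holds: this is a central transition state.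

Now the energy. What follows is electronic energy at ωB97M-V/def2-TZVP on geometries from B3LYP-D3(BJ)/def2-SVP in the gas phase wherever nothing else is named, with each barrier counted from the complex of the two partners. Where does the cost go at the top of the pass? The electronic distortion energy of partner B at B3LYP-D3(BJ)/def2-SVP in the gas phase, 11.7 kcal/mol, is smaller than that of partner A, 28.7 kcal/mol. With the double-zeta basis the calculation has a barrier in electronic energy above the complex of the two partners at B3LYP-D3(BJ)/def2-SVP in the gas phase that comes to 27.7 kcal/mol. The 28.7 kcal/mol of electronic energy to distort partner A, the 11.7 kcal/mol of electronic energy to distort partner B and the electronic interaction energy of -21.6 kcal/mol between them add up to the barrier of 18.8 kcal/mol in electronic energy above the separated molecules at B3LYP-D3(BJ)/def2-SVP in the gas phase. The depth of the complex is no sharp number here: in a double-zeta basis close partners borrow each other's basis functions, and that lowers both the complex and the transition state by a few kcal/mol against the separated molecules.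

What about a surrounding continuum? Going from the gas phase to a conductor-like polarizable continuum model of acetonitrile at B3LYP-D3(BJ)/def2-SVP, in electronic energy, raises the barrier, counted from the separated molecules, by 2.2 kcal/mol. And for toluene, going from the gas phase to a conductor-like polarizable continuum model of toluene at B3LYP-D3(BJ)/def2-SVP, in electronic energy, raises the barrier, counted from the separated molecules, by 1.3 kcal/mol.

The step as a whole comes out with a reaction energy of -8.5 kcal/mol in electronic energy between the minima at the two ends of the path at ωB97M-V/def2-TZVP//B3LYP-D3(BJ)/def2-SVP in the gas phase. So how high is the pass, counted from the complex? The calculation arrives at a barrier in electronic energy above the complex of the two partners at ωB97M-V/def2-TZVP//B3LYP-D3(BJ)/def2-SVP in the gas phase that comes to 30.3 kcal/mol. The blind forecast of 24.0 kcal/mol for the barrier in electronic energy above the complex of the two partners at ωB97M-V/def2-TZVP//B3LYP-D3(BJ)/def2-SVP in the gas phase came out 6.3 kcal/mol too low.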